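`Clc1ccc(-c2cccc[c:9]2[N+:6]#[C-:3])cc1`

The bond to be made in this case is C9-C3 and the bond to be broken is C9-N6, in the step `Clc1ccc(-c2cccc[c:9]2[N+:6]#[C-:3])cc1>>Clc1ccc(-c2cccc[c:9]2[C:3]#[N:6])cc1`. The step drawn here, read from left to right, is a rearrangement of an isocyanide to a nitrile. Read as drawn, the reactant has a benzene ring whose atom C9 carries N6, with C3 as the terminal atom beyond it. N6 bears a formal positive charge and C3 a formal negative charge, and the two are joined by a triple bond. In the product the same ring atom C9 carries C3, and N6 is the terminal atom; the triple bond between C3 and N6 is drawn on this side too, and neither atom bears a formal charge. The ring atom next to C9 carries a further aryl ring. That further ring is six-membered and has a chlorine atom opposite its point of attachment. It is drawn identically on both sides of the arrow. What the drawings require, then, is that one ring carbon exchanges one neighbour for the other, with the terminal pair joined on both sides.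

Three things remain open in this single case. How high does the energy stand at the transition state? Where along the path does that transition state lie? And do C9-C3 and C9-N6 change together, or one after the other? The drawings settle none of these, and what follows concerns this one molecule alone.

Two conventions come ahead of any number: energies are given in electronic energy at B3LYP-D3(BJ)/def2-SVP in the gas phase, unless something else is named, and a barrier is counted from the minimum at the reactant end of the path. Likewise, by bond order is meant the Wiberg bond order in the IAO basis, by charge the IAO charge.

Along the path, the atom to watch is C9, with its distance and bond order to each of its two partners, C3 and N6. In the calculation, 26% into the stretch of the path in which the bonds change, the electronic energy at B3LYP-D3(BJ)/def2-SVP in the gas phase stands at 31.9 kcal/mol above the minimum at the reactant end of the path; C9-C3 is 2.02 Å long (bond order 0.20), C9-N6 is 1.49 Å long (0.85).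

The question of sequence comes up next, and the calculation speaks to it in two parts. Along the path the bonds change in one stage. For the two bonds taken singly, C9-C3 reaches half of its change at 53% of the stretch of the path in which the bonds change, and C9-N6 reaches half of its change at 57% of that stretch.

As for the position, the transition state lies at 63% of that stretch, and judged by how far the bond changes have come, the transition state is late. Attention then moves to the top of the energy profile, where the same two distances at C9 are the ones to read. Along the computed path, 63% into the stretch of the path in which the bonds change, the electronic energy at B3LYP-D3(BJ)/def2-SVP in the gas phase stands at 42.1 kcal/mol above the minimum at the reactant end of the path; C9-C3 is 1.64 Å long (bond order 0.69), C9-N6 is 1.79 Å long (0.45). The point at 63% of that stretch is not the path's end: its energy stands 61.5 kcal/mol above the minimum at the product end of the path. The step as a whole has a reaction energy in electronic energy between the minima at the two ends of the path at B3LYP-D3(BJ)/def2-SVP in the gas phase that comes to -19.4 kcal/mol.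

How high, then, does the energy stand at the saddle point? The calculation gives a barrier of 42.1 kcal/mol in electronic energy above the minimum at the reactant end of the path at B3LYP-D3(BJ)/def2-SVP in the gas phase. Beside it stands a barrier of 37.1 kcal/mol in electronic energy above the minimum at the reactant end of the path at ωB97M-V/def2-TZVP//B3LYP-D3(BJ)/def2-SVP in the gas phase.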